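Look at the bonds that have to be made and broken in `C[C@H:7]([O:4]N)[C@@H:9](N)[CH2:6]O>>C[C@@H:7]([CH2:6]O)[C@H:9](N)[O:4]N`: C7-C6 and C9-O4 form, C9-C6 and C7-O4 break. In this step a carbon-carbon bond forms, a carbon-oxygen bond forms, a carbon-carbon bond breaks and a carbon-oxygen bond breaks; the steps of its class, steps that start from one molecule, taken from two public data sets and computed anew, all share this pattern of bonds between the same elements. The sorting looks at the changing bonds and at which of them share an atom, at nothing beyond in the molecule; the members hold up to 10 non-hydrogen atoms.

What are you looking at on the left? An open chain of four carbons, with no ring anywhere and no formal charge. One end of the chain is a methyl group on C7; the other is a hydroxymethyl group, whose methylene carbon is C6. C7 and C9 are the two middle carbons, bonded to each other, and each bears one hydrogen. What does C7 carry besides? O4, the oxygen of an aminooxy group, which joins this carbon to the nitrogen through that oxygen. And C9? An amino group, with C6 as its remaining neighbour. Where do the reacting atoms stand? C6 and O4 sit on neighbouring carbons, and at the saddle point C7, C6, C9 and O4 form a ring of four atoms.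

What is new on the right? The hydroxymethyl group now stands on C7, which has three carbon neighbours. The aminooxy group now stands on C9, which bears an oxygen and a nitrogen on one carbon.

Both barriers are electronic energies in the gas phase, counted from the minimum at the reactant end of the path, on geometries from B3LYP-D3(BJ)/def2-SVP. Between B3LYP/def2-SVP and B3LYP-D3(BJ)/def2-SVP this step's barrier moves by -1.1 kcal/mol: from 79.1 kcal/mol to 78.0 kcal/mol. The 95 steps of its class computed alike show -0.6 kcal/mol in the median for that change, eight of ten between -1.2 kcal/mol and 0.0 kcal/mol: this step lies inside that span. What carries over to a next step computed alike is the barrier at B3LYP/def2-SVP plus the class's median, with an allowance of 0.6 kcal/mol, as an estimate of the barrier at B3LYP-D3(BJ)/def2-SVP: the sum lay that near in eight of ten or more of the steps counted. With nothing added this step's barriers at B3LYP/def2-SVP and at B3LYP-D3(BJ)/def2-SVP lie 1.1 kcal/mol apart; adding the median gives 78.5 kcal/mol and leaves 0.5 kcal/mol: within the allowance. This step is itself among the 95 steps counted.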